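Two small molecules meet here, an imine of acetaldehyde and a carbon that carries an amino group, a hydroxyl group and a methyl group: `[H]/[N:5]=[CH:3]\C.N[CH:7]([OH:4])[CH3:8]>>N[CH:7]=[CH2:8].C[CH:3]([NH2:5])[OH:4]`. The hydroxyl group and one methyl hydrogen cross over to the imine, which leaves an enamine and a new amino alcohol. H8-N5 and O4-C3 form, C8-H8 and C7-O4 break, and the reacting atoms close a ring of six at the transition state. In the calculation, each end of the path is one complex in which the molecules lie side by side.

Bond by bond, the Wiberg order (IAO basis, at B3LYP-D3(BJ)/def2-SVP) at the reactant end of the path, then at the transition state, then at the product end: H8-N5 0.00, 0.33, 0.90; O4-C3 0.00, 0.43, 0.90; C8-H8 0.97, 0.56, 0.01; C7-O4 0.96, 0.28, 0.00; C7-C8 1.00, 1.23, 1.81; C3-N5 1.96, 1.51, 1.07.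

C7-O4 ties the hydroxyl oxygen to the carbon that also holds the amino group, and H8-N5 joins the methyl hydrogen to the imine nitrogen. For these bonds the computed orders show that among the bonds that form or break the one furthest along at the transition state is C7-O4, which breaks, at 71% of its change in bond order; the one least far along is H8-N5, which forms, at 37%. H8-N5 makes up 52% of the stretching of the four forming and breaking bonds in the transition state's imaginary mode (938i cm-1): the largest share.

Atom by atom, the IAO charge, at B3LYP-D3(BJ)/def2-SVP, in e at the reactant end of the path, the transition state, the product end: H8 0.13, 0.22, 0.25; C8 -0.40, -0.48, -0.41; C7 0.21, 0.17, -0.01; O4 -0.59, -0.70, -0.55; C3 0.08, 0.16, 0.20; N5 -0.41, -0.54, -0.55.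

O4 is the hydroxyl oxygen, passed from one carbon next to nitrogen to another, and it keeps its own hydrogen throughout. By the computed charges, at the transition state O4 is more negative than at the reactant end of the path, by 0.11 e, and than at the product end, by 0.15 e. N5 is the imine nitrogen, double-bonded to C3 and already carrying one hydrogen as drawn. On that side of the ring, among the named atoms N5 has become more negative by 0.13 e on the way to the transition state, more than any other. Reactant end of the path, transition state, product end: in that order, the sum of the Wiberg orders of the changing bonds that end at one atom: O4 (O4-C3 and C7-O4): 0.96, 0.71, 0.90, the transition state's the lowest of the three; N5 (H8-N5 and C3-N5): 1.96, 1.84, 1.97, the transition state's the lowest of the three. Lowest at the transition state, by 0.10 or more against both ends, in 95, neither lowest nor highest by that much in 5, highest in 0: that is how the sum of the orders of an atom's changing bonds stands in every 100 named atoms, in the steps computed for this set as this one was, that have two or more such bonds and are more negative at the transition state than at either end of the path; O4 is among the 95 with the lowest sum at the transition state.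

For this swap of hydroxyl group and hydrogen between the two partners the calculation gives a 56.8 kcal/mol barrier in electronic energy above the separated molecules at ωB97M-V/def2-TZVP//B3LYP-D3(BJ)/def2-SVP in the gas phase.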